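`Fc1ccc([C@H:3]2[CH:5]=[CH:9][S:4]2)cc1`

Student: If the 4-fluorophenyl group on C3 of this small sulfur ring gives way to an ethoxy group, what happens to the barrier?

Tutor: Let us begin with the two structures and read them slowly. Here is the 4-fluorophenyl member, drawn as a reaction with labels on the reacting atoms: `Fc1ccc([C@H:3]2[CH:5]=[CH:9][S:4]2)cc1>>Fc1ccc(/[CH:3]=[CH:5]/[CH:9]=[S:4])cc1`. Here is the ethoxy member, labelled in the same way: `CCO[C@@H:3]1[CH:5]=[CH:9][S:4]1>>CCO/[CH:3]=[CH:5]/[CH:9]=[S:4]`. Each reactant is a four-membered ring holding one sulfur atom, and each product is an open chain.

Now walk around the ring as drawn. S4-C3 breaks. C5-C3 rises to a double bond. C9-C5 drops to a single bond. S4-C9 rises to a double bond. The two members differ in one place, the group on C3. That group stands directly on an atom that loses a bond: C3 is one end of S4-C3.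

This leaves three questions open. How high is the barrier in each member? What does S4-C3 look like at each transition state? Where does each reaction end?

Take the energies to begin with. Here is how they are counted: unless something else is named, barriers are counted from the reactant at its lowest located minimum and given in electronic energy, in the gas phase, at ωB97M-V/def2-TZVP//B3LYP-D3(BJ)/def2-SVP. For the change on C3, going from the 4-fluorophenyl member to the ethoxy member lowers the barrier in electronic energy above the reactant at its lowest located minimum at ωB97M-V/def2-TZVP//B3LYP-D3(BJ)/def2-SVP in the gas phase by 9.5 kcal/mol, from 21.6 kcal/mol to 12.1 kcal/mol.

Next, look at the two transition states side by side. The bond to ask about is S4-C3, the one drawn as breaking. How long is it at each saddle point, and how much of its change in bond order has it made? A word on the measure: the bond orders are of Wiberg's kind, in the IAO basis, at B3LYP-D3(BJ)/def2-SVP. In the optimised structures, the two members are about the same in the S4-C3 distance and the share of its change in bond order that S4-C3 has made, all at the transition state. And where does each saddle point lie along its path? In the calculation, the transition state is central in both members.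

Then comes the end of the step, the open chain measured against its ring. For the two ring openings, the reaction energy in electronic energy between the reactant and the product, each at its lowest located minimum at ωB97M-V/def2-TZVP//B3LYP-D3(BJ)/def2-SVP in the gas phase for the 4-fluorophenyl member, -7.1 kcal/mol, is higher than that for the ethoxy member, -11.6 kcal/mol.

One question remains: how far does the effect on the barrier hang on the method? Set beside the barriers you have already seen, the barrier in electronic energy above the reactant at its lowest located minimum at B3LYP-D3(BJ)/def2-SVP in the gas phase for the ethoxy member, 6.7 kcal/mol, is lower than that for the 4-fluorophenyl member, 14.0 kcal/mol.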